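The forecaster thought about charge on seeing the structures. The reaction as drawn is `c1(c[n:7]cc2n1cc(n2)Cc1[nH]c2c(nc(Cl)cc2)n1)-c1c(cc(cc1)OC)Cl.CNC(=O)[CH2:4][Cl:5]>>c1(Cc2cn3c(c[n+:7]([CH2:4]C(NC)=O)cc3-c3c(Cl)cc(cc3)OC)n2)[nH]c2ccc(Cl)nc2n1.[Cl-:5]`. As drawn, the step is a displacement of halide from an alkyl halide by the ring nitrogen of a pyridine-type ring.

The substrate holds a fused pair of rings, one six-membered and one five-membered, with N7 in the six-membered ring. It also bears a chloro-methoxy aryl group and, through a methylene link, a second fused ring system. The chloroacetamide has Cl5 on C4, a methylene carbon next to the amide carbonyl. Two bonds change: N7-C4 forms and C4-Cl5 breaks. In the product, N7 carries a positive charge and Cl5 stands alone as chloride.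

The forecaster reasoned that two neutral molecules would have to pull apart into a cation and a chloride ion. It judged N7 to be a weaker nucleophile than simple pyridine because its ring is electron-poor. The lone pair on N7 should be easy to reach, with no substituent directly beside it. The forecaster thought the fused rings and their substituents might spread the positive charge and partly make up for the weak nitrogen.

At the other partner, the amide carbonyl was expected to help the C4-Cl5 bond break, and the amide hydrogen might lean toward the departing Cl5. These aids should bring the barrier below that of an unactivated alkyl chloride, but the separation of charge should still dominate. The forecaster pictured C4-Cl5 stretched well beyond its normal length at the saddle point. It pictured N7-C4 as a well-formed bond there.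

The origin of both energies and geometries is the neural network potential OrbMol v2. Counting starts at the complex of the two partners, with gas-phase free energy (low modes after Grimme, 298 K, 1 atm), save where noted. The climb for this step comes out as a 35.6 kcal/mol barrier. The blind guess of 26.0 kcal/mol for the barrier ended up 9.6 kcal/mol too low. The path started from a single initial conformer.

Now the two bonds themselves. GFN2-xTB gave the Wiberg bond orders and the charges. The changing bonds carry a bond order of 0.39 for N7-C4 at the saddle and a bond order of 0.48 for C4-Cl5.

For the bond to chlorine, the chloroacetamide shows C4-Cl5 measuring 1.79 Å at the reactant end of the path. Next comes C4-Cl5 at 2.34 Å at the saddle. The guess of 2.32 Å for C4-Cl5 proved 0.02 Å too short.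

For the new bond to the ring, the cation has N7-C4 at 1.48 Å at the product end. Against that stands N7-C4 at 1.94 Å at the saddle. The forecast of 2.00 Å for N7-C4 came out 0.06 Å too long. The potential aims to copy ωB97M-V/def2-TZVPD.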